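`C[C:4]#[N+:1][S-:7].c1coc([C:8]2=[CH:2]CCC2)n1>>C[C:4]1=[N:1][S:7][C@:8]2(c3ncco3)CCC[C@H:2]12`

`C[C:4]#[N+:1][S-:7].CC(=O)O[C:8]1=[CH:2]CCC1>>CC(=O)O[C@@:8]12CCC[C@@H:2]1[C:4](C)=[N:1][S:7]2`

As drawn, from left to right, either reaction is a 1,3-dipolar cycloaddition of a nitrile sulfide to an alkene.

The one change stands on C8: the oxazol-2-yl member carries an oxazol-2-yl ring there, and the acetoxy member carries an acetoxy group. The ring is five-membered, with one oxygen and one nitrogen, and is joined through the carbon between those two atoms. The acetoxy group is joined through its single-bonded oxygen. The rest of the drawing is shared. Both reactions use the same nitrile sulfide, with a methyl group on C4, a formal plus charge on N1 and a formal minus charge on S7. The alkene partner in each is a cyclopentene. Its double bond joins C2, which bears one hydrogen, to C8, which bears the changed group. Two bonds form: C4-C2 and S7-C8. C2-C8 drops to a single bond. C4-N1 is drawn triple in the nitrile sulfide and double in the product. The changed group therefore stands directly on an atom that gains a bond, the one that takes up S7. Each product holds two fused five-membered rings. One is the old carbocycle; the new one runs through C4, N1, S7, C8 and C2, with the methyl group still on C4.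

Which barrier is the lower is said only for gaps over 1.0 kcal/mol; a barrier means, for both members, the height above the separated molecules; each structure is the one optimised at B3LYP-D3(BJ)/def2-SVP, whatever the level of its energy; electronic energy and the gas phase apply to every barrier here.

At B3LYP-D3(BJ)/def2-SVP, the oxazol-2-yl member has a barrier of 2.8 kcal/mol and the acetoxy member one of 6.8 kcal/mol; between the two lies a gap of 4.0 kcal/mol, the oxazol-2-yl member being the lower.

The oxazol-2-yl member comes to a barrier of 8.6 kcal/mol at ωB97M-V/def2-TZVP, the acetoxy member to one of 11.8 kcal/mol; the gap is 3.2 kcal/mol, and the lower barrier is the oxazol-2-yl member's.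

Set against B3LYP-D3(BJ)/def2-SVP, ωB97M-V/def2-TZVP moves the oxazol-2-yl member's barrier by +5.8 kcal/mol and the acetoxy member's by +5.0 kcal/mol: the gap (the acetoxy member's barrier less the oxazol-2-yl member's) goes from +4.0 kcal/mol to +3.2 kcal/mol and so moves by 0.8 kcal/mol.

For the 522 pairs counted in this class, which 364 reactions make up, 5.1 kcal/mol is the median size of a barrier's move and 0.4 kcal/mol that of a gap's; eight of ten gaps move by 0.8 kcal/mol or less; where the gap is called at B3LYP-D3(BJ)/def2-SVP, in 284 pairs, the order holds at ωB97M-V/def2-TZVP in 243, turns in none and is too close to call in 41; the count takes in this pair too.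

If a further pair of this class is in question, take the gap at B3LYP-D3(BJ)/def2-SVP as the estimate of the gap at ωB97M-V/def2-TZVP, usually to within 0.8 kcal/mol; the barriers themselves move at least twice as far: 5.1 kcal/mol in the median against 0.4 kcal/mol; the 0.8 kcal/mol comes from the spread of the gaps' moves and says nothing of the error of either level.

This pair's own move of the gap, 0.8 kcal/mol, lies within the 0.8 kcal/mol that covers eight cases of ten; the oxazol-2-yl member has the lower barrier at B3LYP-D3(BJ)/def2-SVP and at ωB97M-V/def2-TZVP alike: the order holds.

How often such an estimate holds was counted on some computed cases of the class; for further cases it may hold less often.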